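`C=CC[N:8]=[N+:2]=[N-:4].CC[C:9](C)=[CH2:1]`

Allyl group on N8, and that is the only substituent the azide `C=CC[N:8]=[N+:2]=[N-:4]` has: N8 is the nitrogen bonded to the allyl methylene, N2 is the central nitrogen with the formal plus charge, and N4 is the terminal nitrogen with the formal minus charge. On the partner, `CC[C:9](C)=[CH2:1]`, a methyl group and an ethyl group both sit on C9, while C1 is the unsubstituted methylene end of the alkene, with two hydrogens and nothing else. So one end of the carbon-carbon double bond carries both alkyl groups and the other carries none.

The whole change, as drawn: `C=CC[N:8]=[N+:2]=[N-:4].CC[C:9](C)=[CH2:1]>>C=CC[N:8]1[N:2]=[N:4][C@:9](C)(CC)[CH2:1]1`. Two bonds form in this one step: N8-C1 forms at the methylene end, and N4-C9 forms at the substituted end. Between them, C1-C9 drops to a single bond and N8-N2 drops to a single bond. N2 and N4 are drawn joined by a double bond on both sides of the arrow.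

The product `C=CC[N:8]1[N:2]=[N:4][C@:9](C)(CC)[CH2:1]1` has a five-membered ring of three nitrogens and two carbons, running N8, N2, N4, C9, C1 and back to N8. The allyl group stays on N8, with its own terminal double bond untouched, and N8 now also has bonds to N2 and C1. C1 is a ring methylene between N8 and C9. C9 is a quaternary ring carbon bearing the methyl and ethyl groups, bonded to N4 on one side and C1 on the other, and it is drawn as a stereocentre with a defined configuration.

As drawn, this reaction is a 1,3-dipolar cycloaddition of an azide to an alkene; a card of that class is counted over 46 such reactions that we have computed ourselves, each with a path that joins its two ends; all of them are computed here along the path that bonds the substituted carbon of the alkene to the terminal nitrogen of the azide, and pair an azide with a 1,1-disubstituted alkene. At ωB97M-V/def2-TZVP//B3LYP-D3(BJ)/def2-SVP in the gas phase, all energies are electronic; a barrier counts from the separated molecules. On the card the middle eight tenths of the barriers run from 15.7 kcal/mol to 22.0 kcal/mol, around a median of 19.2 kcal/mol. With each member left out in turn, the median of the others misses its barrier by 2.5 kcal/mol on the mean and comes within two kcal/mol for 33% of them. Left out in its turn, this reaction is given 19.2 kcal/mol. The calculation gives a barrier of 21.8 kcal/mol. Against the card's middle eight tenths this barrier lies inside the span. At 2.6 kcal/mol too low, the estimate's miss is about as large as the card's mean error of 2.5 kcal/mol. At the saddle point, N8-C1 measures 2.02 Å to 2.18 Å in eight of ten of the card's reactions, 2.12 Å by the card's estimate and 2.16 Å in the calculation; N4-C9 measures 2.14 Å to 2.28 Å in eight of ten of the card's reactions, 2.19 Å by the card's estimate and 2.18 Å in the calculation. As judged by how far its bonds have changed, the saddle point is early.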